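Given `COC[N+:5]([B-:3](Cl)(Cl)[CH2:7][CH:2]=[CH2:8])=[CH2:1]>>COC[N:5]([B:3](Cl)Cl)[CH2:1][CH2:8][CH:2]=[CH2:7]`, with C8-C1 to be made and C7-B3 to be broken, what do the structures show at the reacting atoms, and what is the shift in the computed barrier of this step? As drawn, from left to right, this step is a transfer of the allyl group from boron to the imine carbon within the adduct of an allylborane with an imine, over a ring of six, giving an aminoborane. In the reactant `[CH2:8]=[CH:2][CH2:7][B-:3](Cl)(Cl)[N+:5](=[CH2:1])COC`, N5 carries a formal positive charge and B3 a formal negative charge, and these two atoms are bonded to each other. N5 is double-bonded to C1, a methylene end, and also bears a methoxymethyl group. B3 bears two chlorine atoms and C7, the methylene carbon of the allyl group. C7 is bonded to C2, a carbon with one hydrogen, and C2 is double-bonded to C8, the terminal methylene of the allyl group. In the product `[CH2:7]=[CH:2][CH2:8][CH2:1][N:5](COC)[B:3](Cl)Cl`, no atom carries a formal charge. C8-C2 drops to a single bond, C2-C7 rises to a double bond, and N5-C1 drops to a single bond. B3 has three neighbours, the two chlorine atoms and N5, and C7 is the terminal methylene of the butenyl chain on N5. At the saddle point the reacting atoms form a ring of six atoms, a boat. Every barrier is taken from the reactant at its lowest located minimum; barriers are told in electronic energy, at B3LYP-D3(BJ)/def2-SVP; the structures are the gas-phase ones throughout, and a solvent model is laid on them in single-point calculations. This step's barrier stands at 13.1 kcal/mol in the gas phase and at 14.8 kcal/mol in a conductor-like polarizable continuum model of acetonitrile; that makes a shift of +1.7 kcal/mol. Looking at all 81 counted steps of this class, this change of medium moves the barrier by +2.1 kcal/mol in the median; +0.9 kcal/mol to +3.2 kcal/mol covers eight of ten steps; this step, itself counted, lies within that span. For a further step that belongs to this class, the class's rule gives that step's barrier in the conductor-like model of acetonitrile as the one in the gas phase plus 2.1 kcal/mol, the margin being 1.2 kcal/mol, the farthest that the span runs from its median; the margin is on the shift alone, not on how true the continuum model is; at 1.2 kcal/mol the margin is over half of the median's 2.1 kcal/mol: the rule says which way the barrier shifts rather than how far. Taking this step as the case, 13.1 kcal/mol plus 2.1 kcal/mol is 15.2 kcal/mol, while the conductor-like model of acetonitrile gives 14.8 kcal/mol, a distance of 0.4 kcal/mol, inside the margin; with nothing added the gap would be 1.7 kcal/mol.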